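Read from the drawn structures, the case is `O=c1o[cH:7][cH:8][cH:9][c:4]1C(F)(F)F.COB(OC)[C:1]#[CH:2]>>COB(OC)[C:1]1=[CH:2][C@H:7]2OC(=O)[C@:4]1(C(F)(F)F)[CH:9]=[CH:8]2`. On the ring, C4 carries the trifluoromethyl group and stands next to the carbonyl carbon of the lactone, while C7 is bonded to the ring oxygen. On the alkyne, C1 carries a boron atom with two methoxy groups, and C2 carries hydrogen. Two bonds form, C4-C1 and C7-C2, and the product is a bridged bicycle that keeps the lactone. The step drawn here, read from left to right, is a Diels-Alder reaction of a 2-pyrone with an alkyne.

This single saddle point between the partners and that bicycle raises three questions. How high does it stand? From which starting point is that height counted? What becomes of the number when the same geometries are taken to other levels of theory?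

Barriers are counted from the separated molecules; unless something else is named they are given in electronic energy, in the gas phase, at ωB97M-V/def2-TZVP//B3LYP-D3(BJ)/def2-SVP. On that convention, the step has a 19.5 kcal/mol barrier in electronic energy above the separated molecules at ωB97M-V/def2-TZVP//B3LYP-D3(BJ)/def2-SVP in the gas phase.

The starting point comes next. The two partners also form a complex, and this minimum offers a zero of its own. Counted from there, the same saddle point has a 26.9 kcal/mol barrier in electronic energy above the complex of the two partners at ωB97M-V/def2-TZVP//B3LYP-D3(BJ)/def2-SVP in the gas phase. The gap between the two zeros can also be stated at the level of the geometries: counted from the complex of the two partners the barrier in electronic energy at B3LYP-D3(BJ)/def2-SVP in the gas phase is 10.9 kcal/mol higher than counted from the separated molecules. Keep basis-set superposition in mind: with a double-zeta basis, partners that sit close use each other's basis functions, so the complex and the saddle point both come out a few kcal/mol too low relative to the separated molecules.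

The third question returns to the separated molecules and keeps the geometries in place. Set side by side, the barrier in electronic energy above the separated molecules in the gas phase, always with the saddle point and the minima on both sides as optimised at B3LYP-D3(BJ)/def2-SVP, comes to 12.4 kcal/mol at B3LYP-D3(BJ)/def2-SVP, 14.6 kcal/mol at M06-2X/6-31G(d), 20.1 kcal/mol at M06-2X/def2-TZVP and 19.5 kcal/mol at ωB97M-V/def2-TZVP. Two of those entries can also be read as shifts. For the first of them, in electronic energy in the gas phase, the change from B3LYP-D3(BJ)/def2-SVP to M06-2X/6-31G(d)//B3LYP-D3(BJ)/def2-SVP raises the barrier, counted from the separated molecules, by 2.2 kcal/mol. For the second, in electronic energy in the gas phase, the change from B3LYP-D3(BJ)/def2-SVP to M06-2X/def2-TZVP//B3LYP-D3(BJ)/def2-SVP raises the barrier, counted from the separated molecules, by 7.7 kcal/mol.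

There remains the place where the step leads, the bridged bicycle. The step has a -27.0 kcal/mol reaction energy in electronic energy between the minima at the two ends of the path at ωB97M-V/def2-TZVP//B3LYP-D3(BJ)/def2-SVP in the gas phase. The same path also shows a -22.4 kcal/mol reaction energy in electronic energy between the minima at the two ends of the path at B3LYP-D3(BJ)/def2-SVP in the gas phase.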